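Start with the groups on the reacting atoms. In `[O-:2][N+:4]1=[CH:9]CCC1` the oxygen O2 sits on the ring nitrogen N4, and C9 carries one hydrogen and one end of the methylene chain that closes the five-membered ring. In `C[C:7]#[C:1]CCC` a propyl group sits on C1 and a methyl group on C7. The step as drawn is `C1C[N+:4]([O-:2])=[CH:9]C1.CCC[C:1]#[C:7]C>>CCC[C:1]1=[C:7](C)[O:2][N:4]2CCC[C@H:9]21`.

As drawn, from left to right, this step is a 1,3-dipolar cycloaddition of a nitrone to an alkyne.

Two bonds form, C9-C1 and O2-C7. C9-N4 drops to a single bond, and C1-C7 ends as a double bond. A new ring of five atoms closes through O2, N4, C9, C1 and C7.

From these structures one would expect the ring to hold the nitrone ready for reaction, at no cost in reorganising it. The forecaster judged the two alkyl groups neutral toward the frontier orbitals. It expected them to get in the way at the transition state, with the propyl group on C1 approaching the substituted carbon C9. The forecaster concluded that the barrier should lie somewhat above that of a terminal alkyne. The forecaster reasoned that an alkyne addition should be strongly downhill, more so than the matching alkene addition. It expected the weak nitrogen-oxygen bond and the fused rings to give back some of that energy.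

The barrier is the first thing to ask about. For what comes next, unless the sentence names something else, read every energy as electronic energy at ωB97M-V/def2-TZVP on geometries from B3LYP-D3(BJ)/def2-SVP in the gas phase and every barrier as measured from the separated molecules. At the saddle point the calculation gives a 15.0 kcal/mol barrier at ωB97M-V/def2-TZVP//B3LYP-D3(BJ)/def2-SVP in the gas phase, in electronic energy, above the separated molecules. The blind forecast of 19.0 kcal/mol for the barrier in electronic energy above the separated molecules at ωB97M-V/def2-TZVP//B3LYP-D3(BJ)/def2-SVP in the gas phase was 4.0 kcal/mol too high.

Zero-point energy is the next kind to bring in, and with it the step shows a 15.9 kcal/mol barrier at ωB97M-V/def2-TZVP//B3LYP-D3(BJ)/def2-SVP in the gas phase, in electronic energy with zero-point energy, above the separated molecules. Enthalpy gives a 15.5 kcal/mol barrier at ωB97M-V/def2-TZVP//B3LYP-D3(BJ)/def2-SVP in the gas phase, in enthalpy, above the separated molecules. Free energy comes next, with a 29.5 kcal/mol barrier at ωB97M-V/def2-TZVP//B3LYP-D3(BJ)/def2-SVP in the gas phase, in free energy (harmonic, 1 atm), above the separated molecules.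

The treatment of low modes after Grimme gives each vibration an entropy between that of a harmonic oscillator and that of a free rotor, closer to the rotor the softer the vibration, while zero-point energy and enthalpy stay harmonic. That treatment brings a 29.6 kcal/mol barrier at ωB97M-V/def2-TZVP//B3LYP-D3(BJ)/def2-SVP in the gas phase, in free energy (low modes after Grimme, 1 atm), above the separated molecules. Switching the standard state brings a 27.6 kcal/mol barrier at ωB97M-V/def2-TZVP//B3LYP-D3(BJ)/def2-SVP in the gas phase, in free energy (harmonic, 1 M), above the separated molecules. With both choices in place, the step shows a 27.7 kcal/mol barrier at ωB97M-V/def2-TZVP//B3LYP-D3(BJ)/def2-SVP in the gas phase, in free energy (low modes after Grimme, 1 M), above the separated molecules.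

Where does the step lead? The path ends with a reaction energy of -41.4 kcal/mol at ωB97M-V/def2-TZVP//B3LYP-D3(BJ)/def2-SVP in the gas phase, in electronic energy, between the minima at the two ends of the path. The calculation finds a reaction energy of -37.8 kcal/mol at B3LYP-D3(BJ)/def2-SVP in the gas phase, in electronic energy, between the minima at the two ends of the path. The step shows a reaction energy of -49.7 kcal/mol at ωB97M-V/def2-TZVP//B3LYP-D3(BJ)/def2-SVP in the gas phase, in electronic energy, between the separate, relaxed molecules of the two sides. The blind forecast of -40.0 kcal/mol for the reaction energy in electronic energy between the separate, relaxed molecules of the two sides at ωB97M-V/def2-TZVP//B3LYP-D3(BJ)/def2-SVP in the gas phase was 9.7 kcal/mol too high.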